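`C[C@H](SC[C:7](c1c[nH]c2ccccc12)=[O:3])c1ccccc1.[IrH+:1]<-1<-2<-3<-4<-5(<-[cH]6[cH-]2[cH]3[cH]5[cH]46)[N:4](CC[NH2:5]1)S(C)(=O)=O`

The ketone you asked about has C7 bonded to O3, to an indole ring and to a methylene that leads through sulfur to a carbon bearing methyl and phenyl groups. It holds no covalent bond to the iridium complex, which is drawn as a separate molecule. Here is the step, with the ketone and the iridium hydride complex: `C[C@H](SC[C:7](c1c[nH]c2ccccc12)=[O:3])c1ccccc1.[IrH+:1]<-1<-2<-3<-4<-5(<-[cH]6[cH-]2[cH]3[cH]5[cH]46)[N:4](CC[NH2:5]1)S(C)(=O)=O>>C[C@H](SC[C@@H:7](c1c[nH]c2ccccc12)[OH:3])c1ccccc1.[Ir+:1]<-1<-2<-3<-45(<-[cH-]6[cH]4[cH]1[cH]3[cH]26)[NH:5]CC[N:4]5S(C)(=O)=O`. An arrow marks a ligand atom that lends electrons to the metal, and neighbouring carbons with arrows are held side-on as one unit. At the start Ir1 bears cyclopentadienyl and a mesylated ethylenediamine. The metal also holds H1, and H5 sits on N5. Both energies and geometries rest on OrbMol v2, which is a neural network potential. The whole is neutral, as the charges drawn on the metal and on its ring cancel. The two drawn molecules form one complex at the start and at the end. By the drawing, C7-H1 and O3-H5 form, and Ir1-H1 and N5-H5 break. The change drawn is a transfer of two hydrogens, one from iridium and one from nitrogen, to a carbonyl group. The aromatic ring on C7 faces the ring ligand of Ir1, and the opposite arrangement was not computed.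

The forecaster saw the structures, the type of step, the method and a remark on the start, but no number. The forecaster read the start as a pre-organised pair, with H5 on N5 already held to O3, and pictured a concerted but uneven event in which the hydride led and the proton followed. It weighed the plain ring and the mesyl group on N4 as making the hydride less eager to leave, while making the proton on N5 more acidic, which partly compensated. It judged the carbonyl a poor acceptor, as the indole nitrogen pushed density through the ring into C7 and gave it amide-like character, and it reasoned that sacrificing this conjugation raised the barrier and moved the saddle point later. It took the contact between the aromatic ring and the ring ligand to be attractive, enough to trim the barrier a little. For the overall energy it pictured an unsaturated amido product, helped by donation from nitrogen to iridium and probably by a hydrogen bond from the new hydroxyl, yet mildly uphill through the lost conjugation. It then placed the saddle point rather late, with the bond from iridium to hydrogen stretched and the new bond to C7 still long.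

Now the calculation, beginning with the hydride. Ir1-H1 goes from 1.58 Å in the starting form to 1.93 Å at the top of the barrier. The forecast of 1.75 Å for Ir1-H1 in the transition structure proved 0.18 Å too short. C7-H1 is 1.26 Å at the top of the barrier and 1.10 Å in the final form. For C7-H1 at the transition state the guess was 1.50 Å, 0.24 Å too long. At the saddle point the hydride lies nearer to carbon than to the metal but still bridges both, and the proton is on the move. Turn next to the proton. In the starting form N5-H5 is 1.02 Å, at the top of the barrier 1.20 Å. The angle N5-H5-O3 is 167° at the top of the barrier. In the final form O3-H5 reads 0.97 Å. No length is given for O3-H5 in the transition structure, where the method is less certain. The remaining framework follows along. O3-C7 runs from 1.22 Å in the starting form to 1.32 Å at the top of the barrier and to 1.41 Å in the final form. Ir1-N5 goes from 2.13 Å through 2.08 Å at the top of the barrier to 1.94 Å. Ir1-N4 runs from 2.13 Å in the starting form to 2.08 Å at the top of the barrier and to 2.04 Å in the final form.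

OrbMol v2 aims to copy ωB97M-V/def2-TZVPD, and a small network trained at this level on similar steps corrected the electronic energies. How much energy does the whole transfer cost? Barriers count from the first minimum, in gas-phase electronic energy. The step takes a climb of 31.2 kcal/mol to the saddle point. One conformer and arrangement of the partners was followed, and a lower one is not ruled out. For the barrier the guess was 13.0 kcal/mol, 18.2 kcal/mol too low. The second minimum sits 14.2 kcal/mol above the first, which leaves a return barrier of 17.0 kcal/mol. On end minus start the forecaster named 5.0 kcal/mol, which is 9.2 kcal/mol too low. Electronic energies hold no zero-point energy, while a hydrogen moves in this step.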